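In `COC(OC)/[C:2]([CH3:5])=[CH:6]/[C:3](C)=[O:7]>>COC(OC)[C:2](=[CH2:5])/[CH:6]=[C:3](/C)[OH:7]`, which bonds do you have to make and which do you have to break? H5-O7 is the new bond, and H5-C5 is the bond that is lost. The step drawn here, read from left to right, is a [1,5] sigmatropic shift of hydrogen from a methyl group, cis to the carbonyl group, to the oxygen of an enone or enal, giving a dienol.

Take the left side of the arrow. What do you have there? You have the enone: C3-O7 is its carbonyl bond, C2-C6 is its carbon-carbon double bond, and C5 is the methyl carbon attached to C2. Count the hydrogens on C5 and you find three, with H5 among them.

Now take the right side. What do you have here? You have the dienol: O7 belongs to a hydroxyl group on C3 and carries H5, and C5 is a methylene end with two hydrogens.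

What happens to the heavy-atom skeleton between these two drawings? C5-C2 rises to a double bond. C6-C3 rises to a double bond. C2-C6 drops to a single bond. C3-O7 drops to a single bond.

What else sits at the reacting atoms? C2 carries a dimethoxymethyl group, C3 carries a methyl group, and C6 carries one hydrogen.

In this class one molecule becomes another; energies, geometries and harmonic frequencies alike come from B3LYP-D3(BJ)/def2-SVP, gas phase; both reaction energies are differences between the reactant and the product, each at its lowest located minimum, product side less reactant side. The electronic reaction energy of this step, 5.2 kcal/mol, becomes 6.1 kcal/mol with zero-point energy: the correction amounts to +0.9 kcal/mol. Zero-point energy is what vibrations hold even at absolute zero; the number of molecules stays the same, so no free motion is traded for vibration: the correction comes from vibrations that have grown stiffer or softer. Taking every class together, over 14,077 computed steps in which one molecule becomes another, none larger than 26 non-hydrogen atoms, the median correction is 0.0 kcal/mol, four in five from -0.9 kcal/mol to +1.8 kcal/mol; so a step of no known class is estimated by its electronic reaction energy unchanged, with 1.8 kcal/mol as the margin. In this one class 153 steps are counted: median correction +0.8 kcal/mol, four fifths of them between +0.5 kcal/mol and +1.0 kcal/mol; the step told here stands inside that range. The finer rule puts the reaction energy with zero-point energy of a further step of the class at its electronic reaction energy plus 0.8 kcal/mol, margin 0.3 kcal/mol, that range's farthest reach from its median; what the margin covers is the correction's spread, not the error of a reaction energy. Here the rule by the count of molecules leaves 5.2 kcal/mol as it stands, and the calculation gives 6.1 kcal/mol: a gap of 0.9 kcal/mol, inside that rule's margin of 1.8 kcal/mol. With the class known, 5.2 kcal/mol plus 0.8 kcal/mol comes to 6.0 kcal/mol, which leaves 0.1 kcal/mol to the computed 6.1 kcal/mol, inside the class's margin of 0.3 kcal/mol; here the class's rule comes nearer.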